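`[CH:3]#[N+:8][S-:1].C/[N:5]=[CH:7]/CC(F)F`

Student: What does putting a methyl group on C3 in place of a hydrogen do to this ring-forming step?

Tutor: Let us begin with that single change and read it off the structures. The hydrogen member starts from `C#[N+][S-]`, the methyl member from `CC#[N+][S-]`, and both meet one and the same partner, `C/N=C/CC(F)F`. Here is the methyl reaction as drawn, with labels on the reacting atoms: `C[C:3]#[N+:8][S-:1].C/[N:5]=[CH:7]/CC(F)F>>C[C:3]1=[N:8][S:1][C@@H:7](CC(F)F)[N:5]1C`. Follow the labels. N5 of the partner attaches to C3 and S1 attaches to C7, so C3-N5 forms and S1-C7 forms, while N5-C7 drops to a single bond and C3-N8 drops from a triple to a double bond. The product, `C[C:3]1=[N:8][S:1][C@@H:7](CC(F)F)[N:5]1C`, holds a five-membered ring. The varied group stands directly on C3, an atom that takes on one of the two new bonds. The other new bond starts at S1, the opposite end of the chain of C3, N8 and S1.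

That leaves three questions. How high is the barrier in each member? What does the transition state look like at C3, and what at S1? And where does each reaction end?

Take the barrier. The setting, unless another is named: electronic energy, ωB97M-V/def2-TZVP//B3LYP-D3(BJ)/def2-SVP, the gas phase, with a barrier measured from the separated molecules. For this pair of reactions, going from the hydrogen member to the methyl member lowers the barrier in electronic energy above the separated molecules at ωB97M-V/def2-TZVP//B3LYP-D3(BJ)/def2-SVP in the gas phase by 1.2 kcal/mol, from 3.3 kcal/mol to 2.1 kcal/mol.

Now look at each transition state in turn, starting from the atom that carries the change. The bond to ask about there is C3-N5. How long is it in each member? C3-N5 at the transition state of the hydrogen member, 2.11 Å, is longer than that bond at the transition state of the methyl member, 2.06 Å. The optimised structures carry 2.11 Å for C3-N5 and 2.92 Å for S1-C7 at the transition state of the hydrogen member, beside 2.06 Å for C3-N5 and 2.91 Å for S1-C7 at the transition state of the methyl member.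

Next comes S1-C7, and with it the question of how far each new bond has come. The bond orders are of Wiberg's kind, in the IAO basis, at B3LYP-D3(BJ)/def2-SVP. On these points, the two members are about the same in the S1-C7 distance, the share of its change in bond order that C3-N5 has made and the share of its change in bond order that S1-C7 has made, all at the transition state. As for the position of the saddle point along the path, the transition state is early in both members.

Last, the end of the step. What does each reaction come to once the ring stands? The reaction energy in electronic energy between the separate, relaxed molecules of the two sides at ωB97M-V/def2-TZVP//B3LYP-D3(BJ)/def2-SVP in the gas phase for the hydrogen member, -50.6 kcal/mol, is lower than that for the methyl member, -48.2 kcal/mol.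

Back at the barrier, a second comparison stands beside the first: the barrier in electronic energy above the separated molecules at B3LYP-D3(BJ)/def2-SVP in the gas phase for the hydrogen member, -0.1 kcal/mol, is higher than that for the methyl member, -2.6 kcal/mol.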